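Here is today's step on the board: `C[N-:3][N+:7]#[C:8]c1ccccc1.CO[C:1]#[CH:5]>>CO[c:1]1[n:3](C)[n:7][c:8](-c2ccccc2)[cH:5]1`.

The forecaster thought that a five-membered aromatic ring would close here. It reasoned that such a closure should be strongly exothermic, and that the transition state should therefore come early.

As drawn, from left to right, this step is a 1,3-dipolar cycloaddition of a nitrile imine to an alkyne.

For the rest of this hour, partner A is `C[N-:3][N+:7]#[C:8]c1ccccc1`, which bears N3, N7 and C8, and partner B is `[CH:5]#[C:1]OC`, which bears C1 and C5.

What can you read straight off the drawing? In partner A, N3 carries the methyl group and a negative formal charge. N7 stands next to it with a positive formal charge and a triple bond to C8, and C8 carries the phenyl group. In partner B the methoxy group stands on C1, C5 carries a hydrogen, and a triple bond joins the two carbons. Two new bonds form, C8-C5 and N3-C1. In the product the ring runs through N3, N7, C8, C5 and C1.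

What did the forecaster make of those groups? It reasoned that the methoxy group on C1 would push electron density onto C5. That would make C5 the nucleophilic end of the alkyne. The forecaster thought that C8 would hold the greater share of the accepting orbital in partner A. It expected N3 to be the more electron-rich end and the less accepting one. The strongest orbital contact should therefore lie between C8 and C5. The forecaster argued that N3 and C1 would approach reluctantly and remain well apart. It expected C8-C5 to be clearly the shorter of the two distances at the transition state.

And the height of the climb? The forecaster judged that a reactive dipole and an alkyne activated by its donor group should ease the electronic part of the barrier. It expected the count from the complex to add the cost of locking the two partners into a cyclic arrangement.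

Now open the calculation and go to the saddle point. How long is the contact between C8 and C5 there? The optimised structure has C8-C5 measuring 2.33 Å at the transition state. The forecast of 2.15 Å for C8-C5 turned out 0.18 Å too short.

And the contact between N3 and C1? Here the saddle point shows N3-C1 measuring 2.53 Å. On that distance, the forecast of 2.55 Å for N3-C1 turned out 0.02 Å too long, which counts as a hit.

How far do these atoms still have to travel? In the finished ring you find C8-C5 measuring 1.43 Å at the product end of the path and N3-C1 measuring 1.36 Å.

Lengths are one ruler, and bond orders are another. By bond order is meant the Wiberg bond order in the IAO basis, by charge the IAO charge, at B3LYP-D3(BJ)/def2-SVP. At the saddle point the new links carry a bond order of 0.22 for C8-C5 at the transition state and a bond order of 0.15 for N3-C1. Among the bonds that the partners bring along, the same structure has a bond order of 1.43 for N7-N3, a bond order of 2.07 for C8-N7 and a bond order of 2.54 for C5-C1.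

How far is that along the road to the product? C8-C5 has covered 17% of the way to its product bond order at the transition state, and N3-C1 has covered 12% of the way to its product bond order. Now put the pair on one scale. The two forming bonds have made 14% of their change in bond order on average. The blind forecast that the transition state would be early holds: the transition state is early.

That leaves the energies, and you need the ground rules for them first: here the level is ωB97M-V/def2-TZVP//B3LYP-D3(BJ)/def2-SVP in the gas phase, energies are told in free energy (low modes after Grimme, 1 atm) and a barrier is measured from the complex of the two partners, save where something else is named.

Which pair of frontier orbitals lies closer across the two partners? The gap from the HOMO of partner B to the LUMO of partner A at B3LYP-D3(BJ)/def2-SVP, 5.2 eV, is smaller than the gap from the HOMO of partner A to the LUMO of partner B at B3LYP-D3(BJ)/def2-SVP, 7.2 eV.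

How much energy does the whole step release? The calculation gives a reaction energy of -109.8 kcal/mol in free energy (low modes after Grimme, 1 atm) between the minima at the two ends of the path at ωB97M-V/def2-TZVP//B3LYP-D3(BJ)/def2-SVP in the gas phase.

And the climb to the saddle point? The computed step has a 14.4 kcal/mol barrier in free energy (low modes after Grimme, 1 atm) above the complex of the two partners at ωB97M-V/def2-TZVP//B3LYP-D3(BJ)/def2-SVP in the gas phase. The blind forecast of 17.0 kcal/mol for the barrier in free energy (low modes after Grimme, 1 atm) above the complex of the two partners at ωB97M-V/def2-TZVP//B3LYP-D3(BJ)/def2-SVP in the gas phase turned out 2.6 kcal/mol too high.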